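On seeing `Cc1ccc([S@:1](=O)[O:4][CH2:6][C:2]#[CH:3])cc1>>Cc1ccc([S@@:1](=O)([CH:3]=[C:2]=[CH2:6])=[O:4])cc1` the forecaster pictured S1 attacking C3 while O4 released C6 in one cyclic movement around the loop S1, O4, C6, C2, C3. What can be read off the drawing is plain enough. S1 carries the methyl-bearing aryl ring and a sulfinyl oxygen and is bonded to O4, O4 is bonded to C6, and a triple bond joins C2 and C3. In the product S1 bears two oxygens and C3, while C3, C2 and C6 form an allene chain. The step drawn here, read from left to right, is a [2,3] rearrangement of a propargyl sulfinate to an allenyl sulfone.

The forecaster reasoned that the sulfone end should be much more stable than the ester because it has two strong sulfur-oxygen bonds and a carbon-sulfur bond in place of a weaker carbon-oxygen bond. The forecaster judged the propargylic carbon-oxygen bond to be weak, and it expected O4, bonded to an electron-poor sulfur, to depart readily from C6. C6-O4 would therefore be strongly stretched at the transition state. The forecaster thought that C3-S1 would still be long there, with the lone pair of sulfur only beginning to bend onto the alkyne end. The forecaster inferred a figure for the barrier from the downhill profile, the small cyclic transition state and the weak breaking bond. The forecaster concluded that the transition state would stand midway along the path.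

What has to be settled before any of this can be weighed? The terms of the energies come first: the level is ωB97M-V/def2-TZVP//B3LYP-D3(BJ)/def2-SVP in the gas phase and the energies are given in electronic energy, unless something else is named; a barrier is counted from the minimum at the reactant end of the path. How do the two ends of the path compare? The step carries a reaction energy of -14.7 kcal/mol in electronic energy between the minima at the two ends of the path at ωB97M-V/def2-TZVP//B3LYP-D3(BJ)/def2-SVP in the gas phase.

And how high is the climb between them? Keeping the structures of the saddle point and of the minima on both sides as B3LYP-D3(BJ)/def2-SVP gave them, the barrier in electronic energy above the minimum at the reactant end of the path in the gas phase is 31.9 kcal/mol at B3LYP-D3(BJ)/def2-SVP, 26.3 kcal/mol at B3LYP-D3(BJ)/def2-TZVP, 35.0 kcal/mol at M06-2X/6-311+G(d,p), 26.9 kcal/mol at ωB97X-D/def2-TZVP and 27.7 kcal/mol at ωB97M-V/def2-TZVP. The blind forecast of 26.0 kcal/mol for the barrier in electronic energy above the minimum at the reactant end of the path at ωB97M-V/def2-TZVP//B3LYP-D3(BJ)/def2-SVP in the gas phase was 1.7 kcal/mol too low, which counts as a hit. Does a surrounding medium matter? Going from the gas phase to the SMD (solvation model based on density) continuum model of acetonitrile at B3LYP-D3(BJ)/def2-SVP, in electronic energy, lowers the barrier, counted from the minimum at the reactant end of the path, by 2.8 kcal/mol. Going from the gas phase to the SMD (solvation model based on density) continuum model of toluene at B3LYP-D3(BJ)/def2-SVP, in electronic energy, lowers the barrier, counted from the minimum at the reactant end of the path, by 1.4 kcal/mol.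

Next comes the geometry of the saddle point, and the bond being made is the one to ask about. The optimised structures have C3-S1 at 1.80 Å at the product end of the path and C3-S1 at 1.97 Å at the transition state. The forecast of 2.40 Å for C3-S1 was 0.43 Å too long. What about the bond being broken? The path starts with C6-O4 at 1.43 Å at the reactant end of the path and reaches C6-O4 at 1.55 Å at the transition state. The forecast of 2.02 Å for C6-O4 was 0.47 Å too long.

Distances alone give no scale for how far each bond has travelled, so a second measure is needed. For this, the bond orders are of Wiberg's kind, in the IAO basis and the charges are IAO charges, at B3LYP-D3(BJ)/def2-SVP. Where does the charge go? S1 carries a charge of 1.23 e on S1 at the reactant end of the path and then a charge of 1.63 e on S1 at the transition state. C3 carries a charge of -0.21 e on C3 at the reactant end of the path and then a charge of -0.35 e on C3 at the transition state. What do the bonds themselves show? The saddle structure has a bond order of 0.58 for C3-S1 and a bond order of 0.77 for C6-O4. Around the loop there are also a bond order of 1.16 for C2-C6, a bond order of 0.83 for O4-S1 and a bond order of 2.12 for C3-C2.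

How far has each bond come, then? C3-S1 has made 78% of its change in bond order. C6-O4 has made 18% of its change in bond order. At the transition state, C3-S1 is further along than C6-O4. On average the two forming and breaking bonds stand at 48% of their change in bond order at the transition state. The blind forecast that the transition state would be central holds: this is a central transition state.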